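Which bonds change in the step `CC(C)=[N:8][O:4][CH3:6]>>CC(C)=[N+:8]([O-:4])[CH3:6]`, with a methyl group on O4 and, next to N8, a carbon bearing two further methyl groups? Sorted by what happens to the bonds, this step stands with steps that start from one molecule, from two public data sets, recomputed at one level, in which likewise a carbon-nitrogen bond forms and a carbon-oxygen bond breaks. For the class it counts which bonds change and which of them share an atom, nothing else in the molecule; no member has more than 10 non-hydrogen atoms.

The reactant is the methyl ether of acetone oxime, with six non-hydrogen atoms: four carbons, N8 and O4. C6 is a methyl carbon: it carries three hydrogens and has a single bond to O4. O4 has two neighbours, C6 and N8. N8 has two neighbours as well: O4 through a single bond, and through a double bond the carbon with the two further methyl groups. Along the chain C6, O4, N8, the atom C6 stands one atom away from N8. The reactant carries no formal charge, and its drawing holds no ring. Two bonds change: C6-O4 breaks and C6-N8 forms in the same step, and C6 is the atom that the two bonds share. The product is a nitrone, and the new bond in it is C6-N8. N8 now has three neighbours and a formal positive charge, and O4 has N8 as its single neighbour and a formal negative charge.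

In this class one molecule passes through the saddle point; level, geometries and harmonic frequencies: B3LYP-D3(BJ)/def2-SVP, gas phase; both barriers count from the minimum at the reactant end of the path. Vibrations keep half a quantum each even at absolute zero: the zero-point energy; its change on the way to the saddle point goes into the barrier. For this step the calculation gives 76.1 kcal/mol in electronic energy and 74.1 kcal/mol with zero-point energy: its correction is -2.0 kcal/mol. 111 of this class's steps give a median correction of -1.9 kcal/mol; their middle four fifths span -2.2 kcal/mol to -1.4 kcal/mol; the step told here lies inside that range. On a further step of the class take 1.9 kcal/mol off the electronic barrier and keep a margin of 0.5 kcal/mol: that held in at least four of five counted steps. What the median correction gives here, 74.2 kcal/mol, misses the computed 74.1 kcal/mol by 0.1 kcal/mol: inside the margin.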